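Which bonds have to be broken and made, label by label, in `CCC[C:10]1=[C:7](C(=O)OC)[C:4](=[O:3])[C:9](=[O:2])[N:1]1C>>CCC/[C:10]([C:7](C(=O)OC)=[C:4]=[O:3])=[N:1]\C.[C-:9]#[O+:2]`?

The step drawn here, read from left to right, is a loss of carbon monoxide from a pyrrole-2,3-dione to an imidoylketene.

N1-C9 breaks and C9-C4 breaks. These are the two bonds that are lost, and C9 is an end of each. In the reactant, C9 has three neighbours: N1 and C4 in the ring, and O2 as its carbonyl oxygen. No bond forms between two atoms that are unjoined in the reactant.

What surrounds these atoms in the reactant? It is a five-membered ring of N1, C10, C7, C4 and C9. N1 bears a methyl group and C10 bears a propyl group. C7 carries the methyl ester group, and C10 and C7 share the one carbon-carbon double bond of the ring. C4 and C9 are neighbouring carbonyl carbons, with O3 on C4 and O2 on C9.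

Which of the remaining bonds change as drawn? N1-C10 rises to a double bond. C7-C10 drops to a single bond. C4-C7 rises to a double bond. C9-O2 rises to a triple bond. The ester group, the propyl group and the methyl group on N1 hold no bond that changes.

What stands on the right of the arrow? There are two molecules where the left has one. One is carbon monoxide, `[C-:9]#[O+:2]`, made of C9 and O2 alone. The other, `CCC/[C:10](=[N:1]\C)[C:7](=[C:4]=[O:3])C(=O)OC`, is an open chain with a ketene unit at C7 and C4, and an imidoyl unit at C10 and N1.

Barriers from the reactant at its lowest located minimum, in electronic energy, in the gas phase, on geometries optimised at B3LYP-D3(BJ)/def2-SVP. The barrier of this step: 44.7 kcal/mol at M06-2X/def2-TZVP; 45.1 kcal/mol at ωB97M-V/def2-TZVP; the move, +0.4 kcal/mol. Eight of ten of the 84 steps of its class computed alike show a move between -0.3 kcal/mol and +0.5 kcal/mol, with a median of +0.1 kcal/mol: this step lies inside that span. The class's median move, +0.1 kcal/mol, is small: what counts on a next step of this class computed alike is the allowance: the barrier at M06-2X/def2-TZVP with the median added came within 0.4 kcal/mol of the barrier at ωB97M-V/def2-TZVP in eight of ten or more of these steps. For this step the sum is 44.8 kcal/mol and the barrier at ωB97M-V/def2-TZVP 45.1 kcal/mol: 0.3 kcal/mol apart, within the allowance.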